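`CC(=O)O[C:5]1=[CH:1][C:2](=O)[C@H:4]1C#N`

Two substituents mark the four-membered ring of the reactant, an acetoxy group on the alkene carbon C5 and a cyano group on the saturated carbon C4, as the labelled reaction shows: `CC(=O)O[C:5]1=[CH:1][C:2](=O)[C@H:4]1C#N>>CC(=O)O/[C:5]([CH:1]=[C:2]=O)=[CH:4]\C#N`.

The step drawn here, read from left to right, is an electrocyclic ring opening of a cyclobutenone to a vinylketene.

The ring of `CC(=O)O[C:5]1=[CH:1][C:2](=O)[C@H:4]1C#N` has four carbon atoms, with C1 joined to C2, C2 to C4, C4 to C5 and C5 back to C1. C2 is the ketone carbon and carries the carbonyl oxygen. C1 and C5 share the double bond of the ring; C1 bears a hydrogen, and C5 bears the oxygen of the acetoxy group. C4 is the stereocentre of the reactant: it carries a hydrogen and the cyano group, and it is bonded to both C2 and C5. The two substituents therefore stand on neighbouring ring carbons, while C5 lies across the ring from the ketone carbon C2. C1 and C2 carry neither substituent.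

One bond breaks, C2-C4, the single bond between the ketone carbon and the carbon that holds the cyano group. No bond forms, and the atoms of the reactant are the atoms of the product. The three other changes are changes of bond order: C2-C1 rises to a double bond, C5-C4 rises to a double bond and C1-C5 drops to a single bond.

The product `CC(=O)O/[C:5]([CH:1]=[C:2]=O)=[CH:4]\C#N` has no ring, and C4 is no longer a stereocentre. New in it are the ketene unit, in which C2 is double-bonded to both C1 and its oxygen, and the alkene between C4 and C5. As drawn, the acetoxy oxygen on C5 and the cyano group on C4 stand on the same side of this alkene.

In this class one molecule passes through the saddle point; level, geometries and harmonic frequencies: B3LYP-D3(BJ)/def2-SVP; an ideal gas, 298.15 K, 1 atm; barriers count from the minimum at the reactant end of the path.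

The Gibbs free energy of activation is the electronic barrier plus the changes in zero-point energy and thermal enthalpy, plus the entropy term, which is minus the temperature times the change in entropy.

The barrier goes from 15.5 kcal/mol in electronic energy to 14.0 kcal/mol in free energy: by -1.5 kcal/mol.

Over 96 counted reactions of the class: a median of -1.4 kcal/mol, -2.0 kcal/mol to -1.0 kcal/mol for four in five; here it lies inside that range.

For a further reaction of the class: its electronic barrier less 1.4 kcal/mol, margin 0.6 kcal/mol: enough in at least four of five counted reactions.

For this reaction the median correction gives 14.1 kcal/mol, the computed barrier 14.0 kcal/mol: a gap of 0.1 kcal/mol, inside the margin.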